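I start from the drawing: `C[C@@H:5]1[CH:3]=[C:1](C(F)(F)F)[CH2:9][O:4][C:7]1=O>>C/[CH:5]=[CH:3]\[C:1](C(F)(F)F)=[CH2:9].O=[C:7]=[O:4]`. A methyl group sits on C5, and C5 is bonded to the carbonyl carbon C7. The trifluoromethyl group sits on C1, which carries the double bond to C3. C9 is a methylene between C1 and the ring oxygen O4. The ring has six atoms. Two bonds break, C5-C7 and C9-O4. C5-C3 rises to a double bond. C1-C9 rises to a double bond. O4-C7 rises to a double bond too. C3-C1 drops to a single bond.

As drawn, from left to right, this step is a retro-hetero-Diels-Alder loss of carbon dioxide from a 3,6-dihydro-2-pyranone to a diene.

What would one expect from the structures alone? The forecaster reasoned that both bonds would go in one motion through a single transition state. It thought the methyl group would ease the loosening of C5-C7. The forecaster judged that the trifluoromethyl group would feel the shift of the pi bond only weakly. It assumed that no charge separation would be needed. The forecaster reasoned that the products would gain a conjugated diene and a very stable carbon dioxide. It expected two sigma bonds traded for two pi bonds to leave the products below the reactant in electronic energy.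

Now I want numbers. I fix one convention: unless something else is named, an energy here is an electronic energy at ωB97M-V/def2-TZVP on geometries from B3LYP-D3(BJ)/def2-SVP in the gas phase, and a barrier is counted from the reactant at its lowest located minimum. The calculation arrives at a barrier in electronic energy above the reactant at its lowest located minimum at ωB97M-V/def2-TZVP//B3LYP-D3(BJ)/def2-SVP in the gas phase that comes to 52.5 kcal/mol. The blind forecast of 38.0 kcal/mol for the barrier in electronic energy above the reactant at its lowest located minimum at ωB97M-V/def2-TZVP//B3LYP-D3(BJ)/def2-SVP in the gas phase lies 14.5 kcal/mol under the calculated value.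

I go through the kinds of energy, one at a time. The next stop is a barrier in electronic energy with zero-point energy above the reactant at its lowest located minimum at ωB97M-V/def2-TZVP//B3LYP-D3(BJ)/def2-SVP in the gas phase that comes to 49.9 kcal/mol. The enthalpy of activation is the heat content of the saddle point minus that of the reactant. I write down a barrier in enthalpy above the reactant at its lowest located minimum at ωB97M-V/def2-TZVP//B3LYP-D3(BJ)/def2-SVP in the gas phase that comes to 50.2 kcal/mol. Free energy comes next, with the harmonic treatment. I settle on a barrier in free energy (harmonic, 1 atm) above the reactant at its lowest located minimum at ωB97M-V/def2-TZVP//B3LYP-D3(BJ)/def2-SVP in the gas phase that comes to 49.4 kcal/mol. The low modes are the next thing to change. I take a barrier in free energy (low modes after Grimme, 1 atm) above the reactant at its lowest located minimum at ωB97M-V/def2-TZVP//B3LYP-D3(BJ)/def2-SVP in the gas phase that comes to 49.5 kcal/mol. The standard state remains. I note a barrier in free energy (harmonic, 1 M) above the reactant at its lowest located minimum at ωB97M-V/def2-TZVP//B3LYP-D3(BJ)/def2-SVP in the gas phase that comes to 49.4 kcal/mol, and then a barrier in free energy (low modes after Grimme, 1 M) above the reactant at its lowest located minimum at ωB97M-V/def2-TZVP//B3LYP-D3(BJ)/def2-SVP in the gas phase that comes to 49.5 kcal/mol.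

Now where the step leads. It ends in a reaction energy of -0.8 kcal/mol in electronic energy between the minima at the two ends of the path at ωB97M-V/def2-TZVP//B3LYP-D3(BJ)/def2-SVP in the gas phase. Beside it stands a reaction energy of -1.3 kcal/mol in electronic energy between the minima at the two ends of the path at B3LYP-D3(BJ)/def2-SVP in the gas phase. Then comes a reaction energy of 2.3 kcal/mol in electronic energy between the separate, relaxed molecules of the two sides at ωB97M-V/def2-TZVP//B3LYP-D3(BJ)/def2-SVP in the gas phase. The blind forecast of -6.0 kcal/mol for the reaction energy in electronic energy between the separate, relaxed molecules of the two sides at ωB97M-V/def2-TZVP//B3LYP-D3(BJ)/def2-SVP in the gas phase lies 8.3 kcal/mol under the calculated value.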